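`C[C:4]([CH:6]=[CH2:7])=[CH2:2].O=C1NC(=O)[CH:1]=[CH:9]1>>C[C:4]1=[CH:6][CH2:7][C@@H:9]2C(=O)NC(=O)[C@@H:1]2[CH2:2]1`

`CO[C:4]([CH:6]=[CH2:7])=[CH2:2].O=C1NC(=O)[CH:1]=[CH:9]1>>CO[C:4]1=[CH:6][CH2:7][C@H:9]2C(=O)NC(=O)[C@H:1]2[CH2:2]1`

The two reactions shown share their class: either one, taken from left to right as drawn, is a Diels-Alder reaction.

The methyl member and the methoxy member share one partner on the left-hand side: a five-membered cyclic imide whose ring carries the double bond C9-C1, with a carbonyl group on each of those two carbons. The other partner on that side is in each case a diene, the four-carbon chain C2, C4, C6, C7, with the double bonds C4-C2 and C7-C6. The right-hand side of each reaction is a single molecule in which the imide ring is fused, at C9-C1, to a six-membered carbon ring. Two bonds stand there that the left-hand side lacks: C7-C9 and C2-C1, which close that ring through C1, C2, C4, C6, C7 and C9. The double bonds C4-C2, C7-C6 and C9-C1 are gone: each drops to a single bond, and C6-C4 rises to a double bond. The one group that differs stands on C4: a methyl group in the methyl member, a methoxy group, bound through its oxygen, in the methoxy member. On the left-hand side C4 is an inner carbon of the diene, itself an atom whose bonds change, next to C2, one end of a new bond. On the right-hand side the group sits on C4 as a ring carbon of the double bond C6-C4.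

Reaction energies are ranked with their signs, the more negative being the lower, and not ranked at 1.0 kcal/mol or less apart; the structures of reactants and products were optimised once, at B3LYP-D3(BJ)/def2-SVP, and their harmonic frequencies come from that level too; only the kind of energy changes; level and medium stay B3LYP-D3(BJ)/def2-SVP and the gas phase; for both members the reaction energy is taken between the separate, relaxed molecules of the two sides, right-hand side less left-hand side; the conditions behind a free energy are an ideal gas at 1 atm for each molecule, and 298.15 K; a product that is one molecule has less free motion than the two reactants had, and only the free energy counts that loss of entropy. In electronic energy the reaction energy of the methyl member is -51.2 kcal/mol and that of the methoxy member -48.5 kcal/mol, so that the methyl member lies 2.7 kcal/mol lower. In free energy the methyl member shows a reaction energy of -32.8 kcal/mol, the methoxy member one of -30.1 kcal/mol: the methyl member is lower in reaction energy by 2.7 kcal/mol. The difference, the methoxy member's reaction energy less the methyl member's, is itself a reaction energy: that of a formal exchange, the methoxy member's reaction run forwards and the methyl member's run backwards. The step from electronic energy to free energy changes the reaction energy of the methyl member by +18.4 kcal/mol and that of the methoxy member by +18.4 kcal/mol; the difference is +2.7 kcal/mol both times: unchanged to the tenth. From 3,821 reactions of this class 3,577 pairs were formed and counted: a reaction energy shifts by 18.9 kcal/mol in the median, a difference by 0.4 kcal/mol (sizes only); eight in ten differences change by 0.8 kcal/mol at most; a lower member can be named in electronic energy in 2,301 pairs: in free energy the same member is lower in 2,071, the other in none, and the call is too close in 230; this pair is part of that count. Looking ahead to the next pair of this class, the difference in electronic energy is kept as the estimate in free energy, with 0.8 kcal/mol either way covering eight cases out of ten; the lower member stays the lower in 2,071 of 2,301 pairs that can be ranked; for a single reaction energy the median shift is 18.9 kcal/mol, two times the difference's 0.4 kcal/mol or more; the counts compare one setting with the other and give no verdict on the harmonic treatment. The rule holds exactly here: the difference is the same to the tenth at both settings; the ranking is the same both times: the methyl member lies lower in electronic energy and in free energy.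

How often such an estimate holds was counted on some computed cases of the class; for further cases it may hold less often.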